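`C[Si](C)(C)c1ccc[c:5]([C:7](=O)[N:8]=[N+:6]=[N-:3])c1`

The left-hand molecule is built on a benzene ring. Ring carbon C5 carries the carbonyl carbon C7, and C7 holds an oxygen and an azide chain whose nitrogens run N8, N6, N3. The two ring neighbours of C5 each bear a hydrogen, and one ring position beyond one of them stands a trimethylsilyl group.

The reaction as drawn is `C[Si](C)(C)c1ccc[c:5]([C:7](=O)[N:8]=[N+:6]=[N-:3])c1>>C[Si](C)(C)c1ccc[c:5]([N:8]=[C:7]=O)c1.[N:6]#[N:3]`.

The step drawn here, read from left to right, is a Curtius rearrangement.

What changes between the two sides? One bond forms, C5-N8, and two break, C5-C7 and N8-N6. C7-N8 rises to a double bond, and on the right C7 stands between N8 and the oxygen in the isocyanate. N6-N3 rises to a triple bond, and N6 and N3 leave as dinitrogen.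

The saddle point and the minima on both sides were optimised at B3LYP-D3(BJ)/def2-SVP. Every other level in this account is a single point on those geometries. How high does the saddle point stand above the acyl azide, and how far does that figure differ from level to level?

Barriers are counted from the reactant at its lowest located minimum; unless something else is named they are given in electronic energy, in the gas phase, at B3LYP-D3(BJ)/def2-SVP.

The climb to the saddle point comes out as a barrier of 40.9 kcal/mol in electronic energy above the reactant at its lowest located minimum at B3LYP-D3(BJ)/def2-SVP in the gas phase. With a change of basis set the calculation has a barrier of 35.7 kcal/mol in electronic energy above the reactant at its lowest located minimum at B3LYP-D3(BJ)/6-31G(d)//B3LYP-D3(BJ)/def2-SVP in the gas phase. A further basis set brings a barrier of 34.1 kcal/mol in electronic energy above the reactant at its lowest located minimum at B3LYP-D3(BJ)/def2-TZVP//B3LYP-D3(BJ)/def2-SVP in the gas phase. A different functional on that basis set yields a barrier of 35.9 kcal/mol in electronic energy above the reactant at its lowest located minimum at M06-2X/def2-TZVP//B3LYP-D3(BJ)/def2-SVP in the gas phase. The series closes with a third functional on two basis sets: first a barrier of 43.3 kcal/mol in electronic energy above the reactant at its lowest located minimum at ωB97X-D/def2-SVP//B3LYP-D3(BJ)/def2-SVP in the gas phase, then a barrier of 36.6 kcal/mol in electronic energy above the reactant at its lowest located minimum at ωB97X-D/def2-TZVP//B3LYP-D3(BJ)/def2-SVP in the gas phase.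

And the right-hand side of the equation, the isocyanate and dinitrogen? Taken in the same order, the levels begin with a reaction energy in electronic energy between the separate, relaxed molecules of the two sides at B3LYP-D3(BJ)/def2-SVP in the gas phase that comes to -43.9 kcal/mol. Next comes a reaction energy in electronic energy between the separate, relaxed molecules of the two sides at B3LYP-D3(BJ)/6-31G(d)//B3LYP-D3(BJ)/def2-SVP in the gas phase that comes to -44.1 kcal/mol. Then stands a reaction energy in electronic energy between the separate, relaxed molecules of the two sides at B3LYP-D3(BJ)/def2-TZVP//B3LYP-D3(BJ)/def2-SVP in the gas phase that comes to -48.6 kcal/mol. The second functional brings a reaction energy in electronic energy between the separate, relaxed molecules of the two sides at M06-2X/def2-TZVP//B3LYP-D3(BJ)/def2-SVP in the gas phase that comes to -52.9 kcal/mol. The third functional closes this series with a reaction energy in electronic energy between the separate, relaxed molecules of the two sides at ωB97X-D/def2-SVP//B3LYP-D3(BJ)/def2-SVP in the gas phase that comes to -46.4 kcal/mol and a reaction energy in electronic energy between the separate, relaxed molecules of the two sides at ωB97X-D/def2-TZVP//B3LYP-D3(BJ)/def2-SVP in the gas phase that comes to -50.8 kcal/mol.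

How far does each barrier stand from the one at the level of the geometry? The levels come in the same order once again. For the first change of basis set, set against B3LYP-D3(BJ)/def2-SVP, B3LYP-D3(BJ)/6-31G(d)//B3LYP-D3(BJ)/def2-SVP lowers the barrier, counted from the reactant at its lowest located minimum, by 5.2 kcal/mol, both in electronic energy in the gas phase. For the second, set against B3LYP-D3(BJ)/def2-SVP, B3LYP-D3(BJ)/def2-TZVP//B3LYP-D3(BJ)/def2-SVP lowers the barrier, counted from the reactant at its lowest located minimum, by 6.8 kcal/mol, both in electronic energy in the gas phase. On the change of functional, set against B3LYP-D3(BJ)/def2-SVP, M06-2X/def2-TZVP//B3LYP-D3(BJ)/def2-SVP lowers the barrier, counted from the reactant at its lowest located minimum, by 4.9 kcal/mol, both in electronic energy in the gas phase. With the third functional, set against B3LYP-D3(BJ)/def2-SVP, ωB97X-D/def2-SVP//B3LYP-D3(BJ)/def2-SVP raises the barrier, counted from the reactant at its lowest located minimum, by 2.4 kcal/mol, both in electronic energy in the gas phase. Last in the series, set against B3LYP-D3(BJ)/def2-SVP, ωB97X-D/def2-TZVP//B3LYP-D3(BJ)/def2-SVP lowers the barrier, counted from the reactant at its lowest located minimum, by 4.3 kcal/mol, both in electronic energy in the gas phase.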